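`CC(C)O[C@@H:1]1[C:8](C)=[CH:9][S:4]1>>CC(C)O/[CH:1]=[C:8](\C)[CH:9]=[S:4]`

`C[C:8]1=[CH:9][S:4][C@H:1]1F>>C/[C:8]([CH:9]=[S:4])=[CH:1]\F`

As drawn, from left to right, either reaction is a four-electron ring opening of a 2H-thiete.

Both reactions start from the same core: a four-membered ring of one sulfur and three carbons, with one carbon-carbon double bond in it. In the isopropoxy member and the fluoro member alike, the ring runs from C1 to C8 to C9 to S4 and back to C1. C8 carries a methyl group, C9 carries a hydrogen, and C9-C8 is the double bond. The ring bond S4-C1 breaks, and no new bond forms between separate atoms. C8-C1 rises to a double bond, S4-C9 rises to a double bond, and C9-C8 drops to a single bond. The one group that changes sits on C1, an atom of the breaking bond: an isopropoxy group, joined through its oxygen, in the isopropoxy member, and a fluorine in the fluoro member. Each product is an open chain. C8 keeps its methyl group and carries a thioaldehyde end, C9 double-bonded to S4, while C1 keeps its hydrogen and its isopropoxy group or fluorine.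

A barrier means, for both members, the height above the reactant at its lowest located minimum; the numbers compared are barriers at B3LYP-D3(BJ)/def2-SVP in the gas phase; each structure is optimised at B3LYP-D3(BJ)/def2-SVP, and the harmonic frequencies are computed on it at the same level; no lower barrier is named where the two lie within 1.0 kcal/mol; the free energies are for 298.15 K, each molecule taken as an ideal gas at 1 atm. For the isopropoxy member the barrier in electronic energy is 8.8 kcal/mol, for the fluoro member it is 16.3 kcal/mol; between the two lies a gap of 7.5 kcal/mol, the isopropoxy member being the lower. The isopropoxy member's barrier stands at 8.1 kcal/mol and the fluoro member's at 15.3 kcal/mol in free energy: the isopropoxy member has the lower one, by 7.2 kcal/mol. With the change of the kind of energy the isopropoxy member's barrier moves by -0.7 kcal/mol and the fluoro member's by -1.0 kcal/mol; with its sign, as the fluoro member's barrier less the isopropoxy member's, the gap reads +7.5 kcal/mol and then +7.2 kcal/mol: a move of 0.3 kcal/mol. With 54 pairs of 45 reactions of this class counted, a gap moves by 0.2 kcal/mol in the median where a barrier moves by 0.9 kcal/mol (sizes alone), and by 0.5 kcal/mol or less in eight pairs of ten; the order that is called in electronic energy, in 37 pairs, stands in free energy in 35, is turned round in none and is too close to call in 2; this pair is among those counted. When a further pair of the class is taken up, the gap in electronic energy stands for the gap in free energy, give or take 0.5 kcal/mol in eight cases of ten; the barriers themselves move at least twice as far: 0.9 kcal/mol in the median against 0.2 kcal/mol; none of these numbers says how accurate the harmonic treatment is. With 0.3 kcal/mol, the move of this pair's gap lies within the 0.5 kcal/mol that eight of ten keep; the isopropoxy member has the lower barrier in electronic energy and in free energy alike: the order holds.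

How often such an estimate holds was counted on some computed cases of the class; for further cases it may hold less often.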